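`[N-:4]=[N+:1]=[O:9].CCO[C:5]1=[CH:7]CCCC1`

Look at the alkene and you find an ethoxy group on C5, while its neighbour C7 carries a single hydrogen. The ring of that alkene has six atoms. Its partner is a bare chain of three atoms, N4, N1 and O9, with no substituent at all. Here is the reaction as drawn: `[N-:4]=[N+:1]=[O:9].CCO[C:5]1=[CH:7]CCCC1>>CCO[C@:5]12CCCC[C@H:7]1[O:9][N:1]=[N:4]2`

As drawn, from left to right, this step is a 1,3-dipolar cycloaddition of nitrous oxide to an alkene.

What changes? Two bonds form, O9-C7 and N4-C5. The C7-C5 bond drops to a single bond, and O9-N1 drops to a single bond as well. At the transition state the reacting atoms form a ring of five atoms.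

How high should the climb be? The forecaster reasoned that this dipole was stable and nearly inert. It thought that the dipole's cumulated bonds must bend on the way up. The forecaster argued that the ethoxy group would polarise the double bond and lower the barrier somewhat. It judged that C5 would pay some cost on becoming a quaternary centre. The forecaster concluded that the poor dipole and the activated alkene would balance each other.

And the overall energy? The forecaster reasoned that two new bonds would replace one carbon-carbon pi bond and part of the dipole's stabilisation. It thought that the product's oxygen-nitrogen single bond would be weak. The forecaster concluded that the step would run moderately downhill.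

Now to the calculation. Here the level is ωB97M-V/def2-TZVP//B3LYP-D3(BJ)/def2-SVP in the gas phase, energies are told in electronic energy and a barrier is measured from the separated molecules, save where something else is named. The calculation gives a barrier of 34.0 kcal/mol above the separated molecules, in electronic energy at ωB97M-V/def2-TZVP//B3LYP-D3(BJ)/def2-SVP in the gas phase. Concerning this climb, the blind forecast of 24.0 kcal/mol for the barrier in electronic energy above the separated molecules at ωB97M-V/def2-TZVP//B3LYP-D3(BJ)/def2-SVP in the gas phase proved 10.0 kcal/mol too low.

Does the number depend on the method? Hold the geometries still and vary the level. Level after level on the same structures (the saddle point and the minima on both sides, from B3LYP-D3(BJ)/def2-SVP), the barrier in electronic energy above the separated molecules in the gas phase reads 28.7 kcal/mol at B3LYP-D3(BJ)/def2-SVP, 29.9 kcal/mol at PBE0-D3(BJ)/def2-SVP, 32.4 kcal/mol at PBE0-D3(BJ)/def2-TZVP, 37.5 kcal/mol at ωB97X-D/def2-TZVP and 34.0 kcal/mol at ωB97M-V/def2-TZVP. How far does each step away from the geometry's own level go? Going from B3LYP-D3(BJ)/def2-SVP to PBE0-D3(BJ)/def2-SVP//B3LYP-D3(BJ)/def2-SVP, in electronic energy in the gas phase, raises the barrier, counted from the separated molecules, by 1.2 kcal/mol. Next, going from B3LYP-D3(BJ)/def2-SVP to PBE0-D3(BJ)/def2-TZVP//B3LYP-D3(BJ)/def2-SVP, in electronic energy in the gas phase, raises the barrier, counted from the separated molecules, by 3.7 kcal/mol. Finally, going from B3LYP-D3(BJ)/def2-SVP to ωB97X-D/def2-TZVP//B3LYP-D3(BJ)/def2-SVP, in electronic energy in the gas phase, raises the barrier, counted from the separated molecules, by 8.8 kcal/mol.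

Where does the step lead? The calculation finds a -10.3 kcal/mol reaction energy between the separate, relaxed molecules of the two sides, in electronic energy at ωB97M-V/def2-TZVP//B3LYP-D3(BJ)/def2-SVP in the gas phase. The blind forecast of -16.0 kcal/mol for the reaction energy in electronic energy between the separate, relaxed molecules of the two sides at ωB97M-V/def2-TZVP//B3LYP-D3(BJ)/def2-SVP in the gas phase proved 5.7 kcal/mol too low. The path shows a -6.7 kcal/mol reaction energy between the minima at the two ends of the path, in electronic energy at ωB97M-V/def2-TZVP//B3LYP-D3(BJ)/def2-SVP in the gas phase. You also meet a 0.2 kcal/mol reaction energy between the minima at the two ends of the path, in electronic energy at B3LYP-D3(BJ)/def2-SVP in the gas phase.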